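`C[N+:8](=[CH2:2])[CH2-:5].N#CC[C:1]#[CH:3]`

The question is what happens to the barrier and at the transition state when the cyanomethyl group on C1 in the ring closure `C[N+:8](=[CH2:2])[CH2-:5].N#CC[C:1]#[CH:3]>>C[N:8]1[CH2:2][CH:3]=[C:1](CC#N)[CH2:5]1` gives way to the 3-fluorophenyl group of `C[N+:8](=[CH2:2])[CH2-:5].Fc1cccc([C:1]#[CH:3])c1>>C[N:8]1[CH2:2][CH:3]=[C:1](c2cccc(F)c2)[CH2:5]1`.

Two bonds have to form, C2-C3 and C5-C1, and no bond breaks as drawn. In the same step C2-N8 drops to a single bond, and C3-C1 drops from a triple to a double bond. Both members share the partner `[CH2:2]=[N+:8]([CH2-:5])C`, whose carbon ends C2 and C5 both sit on N8. The other partner carries a terminal triple bond, with C3 as its hydrogen-bearing end and C1 as its substituted end. C2 bonds to C3 and C5 bonds to C1, so a ring closes from N8, C2, C3, C1 and C5, five atoms in all, with the double bond C3-C1 inside it.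

The one change sits on C1, an atom that gains a bond. C3, the neighbour of C1, gains the other new bond. In the cyanomethyl member a methylene group joins the cyano group to C1; in the 3-fluorophenyl member a ring carbon is joined to C1 directly, and the fluorine stands at the meta position of that ring. What does the exchange do to the barrier? What does it do at the transition state, at C1 and at C3? Where does the step end?

The barrier comes first. The level is ωB97M-V/def2-TZVP//B3LYP-D3(BJ)/def2-SVP in the gas phase, the energies are given in electronic energy and a barrier is counted from the separated molecules, unless something else is named. In the calculation, going from the cyanomethyl member to the 3-fluorophenyl member raises the barrier in electronic energy above the separated molecules at ωB97M-V/def2-TZVP//B3LYP-D3(BJ)/def2-SVP in the gas phase by 2.5 kcal/mol, from -3.7 kcal/mol to -1.2 kcal/mol. A second pair of barriers stands beside it: the barrier in electronic energy above the separated molecules at B3LYP-D3(BJ)/def2-SVP in the gas phase for the cyanomethyl member, -6.3 kcal/mol, is lower than that for the 3-fluorophenyl member, -4.4 kcal/mol.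

Now to the transition state of each member, starting at the atom where the change was made. For the new bonds, by bond order is meant the Wiberg bond order in the IAO basis, at B3LYP-D3(BJ)/def2-SVP. For C5-C1, the bond at C1 itself, C5-C1 at the transition state of the 3-fluorophenyl member, 2.66 Å, is longer than that bond at the transition state of the cyanomethyl member, 2.54 Å. The next bond to ask about is C2-C3, at the neighbouring atom C3. There, C2-C3 at the transition state of the 3-fluorophenyl member, 2.48 Å, is shorter than that bond at the transition state of the cyanomethyl member, 2.57 Å.

Each member also has its own two distances to set against each other. C2-C3 at the transition state of the cyanomethyl member, 2.57 Å, and C5-C1, 2.54 Å, are about the same, and C2-C3 and C5-C1 are about equally far along at the transition state of the cyanomethyl member. C2-C3 at the transition state of the 3-fluorophenyl member, 2.48 Å, is shorter than C5-C1, 2.66 Å.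

How far have the two new bonds come in each member? The mean share of their change in bond order that the two forming bonds have made at the transition state of the cyanomethyl member, 15%, and that at the transition state of the 3-fluorophenyl member, 14%, are about the same. On the position along the path, the transition state is early in both members. How evenly do the two bonds change? The synchronicity at the transition state of the 3-fluorophenyl member, 0.78, is smaller than that at the transition state of the cyanomethyl member, 0.99.

The step ends at the five-membered rings `CN1CC=C(CC#N)C1` and `CN1CC=C(c2cccc(F)c2)C1`. For these two ends, the reaction energy in electronic energy between the separate, relaxed molecules of the two sides at ωB97M-V/def2-TZVP//B3LYP-D3(BJ)/def2-SVP in the gas phase for the 3-fluorophenyl member, -87.9 kcal/mol, is higher than that for the cyanomethyl member, -90.6 kcal/mol.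

Does the barrier go along with the C2-C3 distance at the transition state in this pair?

In this pair the lower barrier in electronic energy above the separated molecules at ωB97M-V/def2-TZVP//B3LYP-D3(BJ)/def2-SVP in the gas phase goes with the longer C2-C3 distance at the transition state.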